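To the forecaster, the first thing in `C/[N+:5]([CH2-:3])=[CH:7]/[C:4](C)=O.N#CC[C:2]#[CH:8]>>C[N:5]1[CH2:3][C:2](CC#N)=[CH:8][C@H:7]1[C:4](C)=O` was the acetyl group on C7, which should pull electron density from that carbon. The step drawn here, read from left to right, is a 1,3-dipolar cycloaddition of an azomethine ylide to an alkyne. Partner A is `[CH2-:3]/[N+:5](C)=[CH:7]\[C:4](C)=O`, which bears C3, C4, N5 and C7, and partner B is `[CH:8]#[C:2]CC#N`, which bears C2 and C8.

Reading the drawing for myself: in partner A, N5 carries a methyl group and stands between C3, a bare methylene end with the formal negative charge, and C7, which is double-bonded to N5 and bears the acetyl group through C4. Partner B has its triple bond between C2 and C8, with the hydrogen on C8 and a cyanomethyl group on C2. Two bonds form: C7-C8 and C3-C2. The product as drawn holds a five-membered ring, and the acetyl group stays attached to it.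

With the acetyl group in place, the ylide should count as a stabilized one. The forecaster reasoned that the cyanomethyl group would reach the triple bond only inductively. It concluded that the alkyne would be essentially unactivated. A stabilized ylide meeting such an alkyne should face a genuine electronic barrier. Two molecules becoming one should add an entropic cost on top. The forecaster judged that these two costs would set the free energy barrier. For the forming bonds it expected distances well above their final values. Neither distance was expected to be extremely long. The forecaster pictured both partners already bent toward each other while the ring was still open. It concluded that the transition state would be central.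

On to the calculation. The saddle point has the acetyl carbonyl group s-cis to the N5-C7 double bond and has a single imaginary frequency of 359i cm-1. The path has a single stage. In that mode, of the stretching of the two forming bonds in the imaginary mode, C7-C8 makes up 29%, and of the stretching of the two forming bonds in the imaginary mode, C3-C2 makes up 71%.

The optimised transition state has a C7-C8 distance of 2.48 Å at the transition state; the forecast of 2.46 Å for C7-C8 is 0.02 Å shorter than the calculated value and counts as a hit. The other forming bond shows a C3-C2 distance of 2.32 Å; the forecast of 2.24 Å for C3-C2 is 0.08 Å shorter than the calculated value and counts as a hit. For scale, the path ends with a C7-C8 distance of 1.51 Å at the product end of the path and a C3-C2 distance of 1.51 Å.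

How far have the bonds come? By bond order is meant the Wiberg bond order in the IAO basis, by charge the IAO charge, at B3LYP-D3(BJ)/def2-SVP. The two forming bonds show a C7-C8 bond order of 0.21 at the transition state and a C3-C2 bond order of 0.27. Inside the partners, the same structure has a C8-C2 bond order of 2.58, a C3-N5 bond order of 1.39 and a C7-C4 bond order of 1.15. C7-C8 stands at 20% of its change in bond order, and C3-C2 stands at 26% of its change in bond order. On average the two forming bonds stand at 23% of their change in bond order. The blind forecast that the transition state would be central does not hold: the saddle point is early.

Now the charges. On the hydrogen-bearing alkyne carbon, the path starts with C8 with a charge of -0.18 e at the reactant end of the path and reaches C8 with a charge of -0.22 e at the transition state. The alkyne carbon with the cyanomethyl group starts with C2 with a charge of -0.04 e at the reactant end of the path and reaches C2 with a charge of -0.07 e at the transition state. On charge flow between the partners, partner A has given up 0.13 e of charge at the transition state, and partner B has taken up 0.13 e of charge at the transition state.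

Energies next, and a convention to note for later: energies are given in free energy (low modes after Grimme, 1 M) at PBE0-D3(BJ)/def2-TZVP//B3LYP-D3(BJ)/def2-SVP in the gas phase and a barrier is counted from the separated molecules, unless something else is named. Looking at the frontier orbitals, partner A has the HOMO of partner A at -5.2 eV at B3LYP-D3(BJ)/def2-SVP and the LUMO of partner A at -1.3 eV at B3LYP-D3(BJ)/def2-SVP. Partner B has the HOMO of partner B at -8.1 eV at B3LYP-D3(BJ)/def2-SVP and the LUMO of partner B at 0.0 eV at B3LYP-D3(BJ)/def2-SVP. The gap from the HOMO of partner A to the LUMO of partner B at B3LYP-D3(BJ)/def2-SVP, 5.2 eV, is smaller than the gap from the HOMO of partner B to the LUMO of partner A at B3LYP-D3(BJ)/def2-SVP, 6.8 eV.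

Getting the two molecules into shape has its price. The electronic distortion energy of partner A at B3LYP-D3(BJ)/def2-SVP in the gas phase, 8.6 kcal/mol, is smaller than that of partner B, 9.8 kcal/mol. On the other side of the ledger, the calculation has an electronic interaction energy of -17.9 kcal/mol between the two distorted partners at the transition state at B3LYP-D3(BJ)/def2-SVP in the gas phase.

The step as a whole comes to a -60.1 kcal/mol reaction energy in free energy (low modes after Grimme, 1 M) between the separate, relaxed molecules of the two sides at PBE0-D3(BJ)/def2-TZVP//B3LYP-D3(BJ)/def2-SVP in the gas phase.

The barrier is the last thing to look at. On the geometries optimised at B3LYP-D3(BJ)/def2-SVP, the saddle point's and those of the minima on both sides, the barrier in free energy (low modes after Grimme, 1 M) above the separated molecules in the gas phase comes to 12.6 kcal/mol at B3LYP-D3(BJ)/def2-SVP, 15.5 kcal/mol at B3LYP-D3(BJ)/def2-TZVP, 14.7 kcal/mol at ωB97X-D/def2-SVP, 17.4 kcal/mol at ωB97X-D/def2-TZVP and 13.6 kcal/mol at PBE0-D3(BJ)/def2-TZVP. The blind forecast of 21.5 kcal/mol for the barrier in free energy (low modes after Grimme, 1 M) above the separated molecules at PBE0-D3(BJ)/def2-TZVP//B3LYP-D3(BJ)/def2-SVP in the gas phase lies 7.9 kcal/mol over the calculated value.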